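Let us start at the board with the two bonds that change. In `C#C[C@H]1[NH:9][C@H:1]1C#N` the hydrogen H1 is bonded to C1, the ring carbon that carries the cyano group, and N9 is the ring nitrogen next to it. In `C#C[C@H]1[NH2+:9][C-:1]1C#N` that same hydrogen is bonded to N9. So C1-H1 breaks and N9-H1 forms, and the drawing leaves a formal negative charge on C1 and a formal positive charge on N9. The small ring of three atoms, two carbons and one nitrogen, is drawn intact on both sides, and the ethynyl group on the other ring carbon is drawn unchanged. The whole event is `C#C[C@H]1[NH:9][C@H:1]1C#N>>C#C[C@H]1[NH2+:9][C-:1]1C#N`. Which other reactions change these same two bonds, and what can they tell us about the height of the climb before we compute anything for our own molecule?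

What makes these reactions one class: N9-H1 forms, and C1-H1 breaks; one reactant molecule; the data set of Grambow, Pattanaik and Green, computed anew at B3LYP-D3(BJ)/def2-SVP. Nothing else is shared by rule. The numbers of the class are counted over 52 of the reactions of this class from the data set of Grambow, Pattanaik and Green that we have computed anew, drawn by lot, each with a path of our own that joins its two ends.

Before we lean on such a collection, we ask how well it does on itself. For the energies we need a convention, and we say it once: what follows is electronic energy at ωB97M-V/def2-TZVP on geometries from B3LYP-D3(BJ)/def2-SVP in the gas phase wherever nothing else is named, with each barrier counted from the minimum at the reactant end of the path. Tested in that way, we find a mean absolute error of 8.9 kcal/mol for the card's own estimate of the barrier in electronic energy (the median of the other members), each member left out in turn. We also count how often the test lands close: for 10% of the members the left-out estimate lies within two kcal/mol of the calculated barrier. That is the quality of the tool in our hands, and we keep it in view on the board.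

Now the anchor itself. Where does the middle of the distribution lie? Over these reactions we get a median barrier of the class of 75.6 kcal/mol in electronic energy above the minimum at the reactant end of the path. Toward the upper end stands a 90th-percentile barrier of the class of 88.3 kcal/mol.

What does that give for our aziridine? Here the class card's estimate of 75.8 kcal/mol for the barrier in electronic energy above the minimum at the reactant end of the path at ωB97M-V/def2-TZVP//B3LYP-D3(BJ)/def2-SVP in the gas phase, made without this reaction, came out 11.7 kcal/mol too high.

Next to it we write what the calculation on the molecule itself delivers, which is a barrier of 64.1 kcal/mol in electronic energy above the minimum at the reactant end of the path at ωB97M-V/def2-TZVP//B3LYP-D3(BJ)/def2-SVP in the gas phase. And where does the path end, with its two formal charges on neighbouring atoms? The computed path closes with a reaction energy of 41.5 kcal/mol in electronic energy between the minima at the two ends of the path at ωB97M-V/def2-TZVP//B3LYP-D3(BJ)/def2-SVP in the gas phase.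

The geometry remains. H1 moves from C1 to its direct neighbour N9, so the reacting atoms at the saddle point form a ring of three. How long is the new bond to nitrogen at such saddle points? The collection shows a median N9-H1 length of 1.18 Å at the transition states of the class, framed by a 10th-percentile N9-H1 length of 1.12 Å and a 90th-percentile N9-H1 length of 1.25 Å. For our own reaction, the class card's estimate of 1.18 Å for N9-H1 at the transition state, made without this reaction, came out 0.03 Å too short. On the carbon side, the class card's estimate of 1.39 Å for C1-H1 at the transition state, made without this reaction, came out 0.04 Å too long. The optimised saddle point itself has N9-H1 at 1.21 Å and C1-H1 at 1.35 Å at the transition state. As for its place along the path, the saddle point is central.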